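`C[C:2](=O)/[N+:9]([O-:6])=[N:1]\O`

A: Two bonds decide this step. N1-C2 forms and C2-N9 breaks, which carries the acetyl carbon C2 across from N9 to the neighbouring N1. The starting structure is `C[C:2](=O)/[N+:9]([O-:6])=[N:1]\O`, and what comes out is `C[C:2](=O)[N:1](O)[N:9]=[O:6]`.

B: In the reactant N9 carries a formal positive charge and O6 a negative one. What happens to those in the drawn product?

A: Both are gone. N9-O6 rises to a double bond, and N1-N9 drops to a single bond. N1 keeps its hydroxyl group throughout, and C2 keeps its methyl group and its carbonyl oxygen.

B: And the shape at the saddle point?

A: C2, N1 and N9 make up a three-membered ring of reacting atoms there. O6 stands outside that ring, and with it the N9-O6 bond.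

B: The geometry comes from which level?

A: The saddle point and the minima on both sides of it were optimised at B3LYP-D3(BJ)/def2-SVP. Every other level is a single point on those structures.

B: Then my questions are these. How high is the barrier for the acetyl shift? How does that number differ among the four levels? What does the dispersion term contribute?

A: The convention comes before any number: energies are given in electronic energy at B3LYP-D3(BJ)/def2-SVP in the gas phase, unless something else is named, and a barrier is counted from the minimum at the reactant end of the path.

B: Start with the dispersion term.

A: At B3LYP-D3(BJ)/def2-SVP, in electronic energy, the D3(BJ) dispersion term moves the barrier, counted from the minimum at the reactant end of the path, by 0.2 kcal/mol, which counts as about the same.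

B: Now away from the level of the geometry, to the other two levels.

A: Set against B3LYP-D3(BJ)/def2-SVP, M06-2X/def2-TZVP//B3LYP-D3(BJ)/def2-SVP moves the barrier, counted from the minimum at the reactant end of the path, by 0.0 kcal/mol, which counts as about the same, both in electronic energy in the gas phase.

B: And the last of them?

A: Set against B3LYP-D3(BJ)/def2-SVP, ωB97M-V/def2-TZVP//B3LYP-D3(BJ)/def2-SVP moves the barrier, counted from the minimum at the reactant end of the path, by 0.9 kcal/mol, which counts as about the same, both in electronic energy in the gas phase.

B: The barriers themselves, in the same order of levels?

A: In the calculation, the barrier in electronic energy above the minimum at the reactant end of the path in the gas phase, always with the saddle point and the minima on both sides as optimised at B3LYP-D3(BJ)/def2-SVP, comes to 43.1 kcal/mol at B3LYP-D3(BJ)/def2-SVP, 43.3 kcal/mol at B3LYP/def2-SVP, 43.1 kcal/mol at M06-2X/def2-TZVP and 42.2 kcal/mol at ωB97M-V/def2-TZVP.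

B: What about the two ends of the path, reactant against product?

A: The level of the geometry yields a reaction energy of -4.8 kcal/mol in electronic energy between the minima at the two ends of the path at B3LYP-D3(BJ)/def2-SVP in the gas phase. With the dispersion term left out, the calculation finds a reaction energy of -4.9 kcal/mol in electronic energy between the minima at the two ends of the path at B3LYP/def2-SVP//B3LYP-D3(BJ)/def2-SVP in the gas phase.

B: And the two remaining single points?

A: One of them has a reaction energy of -6.5 kcal/mol in electronic energy between the minima at the two ends of the path at M06-2X/def2-TZVP//B3LYP-D3(BJ)/def2-SVP in the gas phase. The other comes out with a reaction energy of -5.8 kcal/mol in electronic energy between the minima at the two ends of the path at ωB97M-V/def2-TZVP//B3LYP-D3(BJ)/def2-SVP in the gas phase.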